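Which bonds change in the step `O=CC1C[CH:8](O)[CH2:3][NH:4]1>>[H]/[C-:3]=[NH+:4]/C(C=O)C[CH2:8]O`, and what does its barrier come to in two kinds of calculation? A class here gathers steps in which the same bonds change; in this step a carbon-hydrogen bond forms, a carbon-carbon bond breaks, a carbon-hydrogen bond breaks and a carbon-nitrogen single bond becomes a double bond; its fellow members are steps that start from one molecule, from two public data sets, recomputed here. Membership goes by the changing bonds and by which of them share an atom, not by what else the molecule bears; the largest member has 10 non-hydrogen atoms. The reactant `O=CC1C[CH:8](O)[CH2:3][NH:4]1` is a saturated five-membered ring of four carbons and one nitrogen. A hydroxyl group and one hydrogen sit on C8, and two hydrogens, H3 among them, sit on C3. C3 is bonded to C8 and to N4. N4 bears one hydrogen, and its other ring neighbour is the carbon that carries the formyl group. The ring methylene joins C8 to that same carbon. H3 passes from C3 to C8: the C3-H3 bond breaks and the C8-H3 bond forms in the same step. The C8-C3 bond breaks, and the ring opens. C3-N4 rises to a double bond. At the saddle point C8, C3 and H3 form a three-membered ring, and N4 lies outside it. The product `[H]/[C-:3]=[NH+:4]/C(C=O)C[CH2:8]O` is an open chain. C8 now ends the chain, with two hydrogens, the former H3 among them, beside its hydroxyl group. C3 is a terminal carbon with one hydrogen and a formal negative charge, and N4 bears one hydrogen and a formal positive charge. Gas phase, electronic energies, barriers from the minimum at the reactant end of the path; the geometries come from B3LYP-D3(BJ)/def2-SVP. +1.1 kcal/mol: by so much this step's barrier moves from M06-2X/def2-TZVP, 81.8 kcal/mol, to ωB97M-V/def2-TZVP, 82.9 kcal/mol. That move has a median of -0.3 kcal/mol in its class (94 steps computed alike) and runs from -1.1 kcal/mol to +1.1 kcal/mol in eight of ten: this step lies at the upper edge of that span. A small median move, -0.3 kcal/mol: the allowance is what to mind; for a next step of this class computed alike, add the class's median to its barrier at M06-2X/def2-TZVP and allow 1.4 kcal/mol either way for the barrier at ωB97M-V/def2-TZVP: eight of ten or more of the counted steps lay inside. Left as it stands, this step's 81.8 kcal/mol at M06-2X/def2-TZVP lies 1.1 kcal/mol from its barrier at ωB97M-V/def2-TZVP; the class's median added gives a sum of 81.5 kcal/mol, 1.4 kcal/mol away: within the allowance; on this step the median added makes the miss larger, not smaller. This step is itself among the 94 steps counted.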